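A: How high is the barrier for this step?

B: Take the drawing first. `C=C(C)[C@H]1C[C:5](=[O:1])c2cc(Cl)ccc2N1C(=O)OC.[FeH2:4]<-1<-2(<-[C-]#[O+])<-[NH:6](CC[P:8]1(C)C)CC[P:3]2(C)C>>C=C(C)[C@H]1C[C@@H:5]([O-:1])c2cc(Cl)ccc2N1C(=O)OC.[FeH+:4]<-1<-2(<-[P:3](C)(C)CC[NH:6]1CC[P:8]2(C)C)<-[C-]#[O+]`. The source of the coordinates and energies is the neural network potential OrbMol v2.

A: What sits on the metal?

B: At the start Fe4 holds carbon monoxide and an amine pincer with two dimethylphosphino arms. H4a and H4b are bonded to Fe4 as well, and N6 carries H6.

A: And the partner?

B: It is a ketone, with C5 double-bonded to O1 in a six-membered ring fused to a chlorinated benzene ring. The ring nitrogen bears a methyl carbamate, and the carbon beside that nitrogen bears an isopropenyl group.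

A: What happens between them?

B: As drawn, C5-H4a forms, and Fe4-H4a breaks. What happens here is a hydride transfer from iron to a carbonyl carbon, which gives an ion pair. The two molecules make up a single complex at the start. This is a single step of the cycle, from a complex taken as already formed. The step ends at an ion pair, in which O1 is held by H6 on N6.

A: What did the forecast say?

B: The forecaster was given the structures, the type of step, the method and a remark on the start, but no number. The forecaster placed H4a and H4b opposite each other on iron, each weakening the other's hold, and took the electron-rich phosphorus arms as a further push on H4a. It judged C5 a fair acceptor, with the chlorine and the carbamate-bearing nitrogen draining the ring and the small methyl groups on phosphorus leaving the approach open. The decisive feature, in its view, was N6-H6, which would hold O1 more tightly as charge gathered there and pay back much of the cost of parting the charges. It pictured the iron cation left with a vacant site and placed the end somewhat uphill, a carbon-hydrogen bond gained against separated charge and an unsaturated metal. From that it inferred a moderate barrier and a somewhat late saddle point, with the bond from iron to H4a only a little stretched and the new bond to C5 still long.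

A: And the calculation?

B: OrbMol v2 approximates ωB97M-V/def2-TZVPD, and a small network trained at this level on like steps corrected the electronic energies. All three points were computed with paired spins, as a singlet. Values are gas-phase electronic energy, measured from the starting form. The step has a barrier of 3.2 kcal/mol. Only one starting arrangement and conformer of the partners was followed. The second minimum sits 1.7 kcal/mol below the first. The profile also holds an activation barrier of 4.9 kcal/mol for the way back. The electronic energies contain no zero-point energy, and a hydrogen moves in this step.

A: What does the saddle point look like?

B: At the saddle point C5-H4a reads 1.66 Å, and at the transition state Fe4-H4a is 1.65 Å. O1···H6 reads 1.77 Å at the saddle point, and N6-H6 stands at 1.03 Å in the transition structure. At the saddle point O1-C5 stands at 1.25 Å. Fe4-N6 stands at 2.07 Å at the transition state, and Fe4-P3 is 2.19 Å at the transition state. Fe4-P8 comes to 2.18 Å at the transition state, and at the saddle point Fe4-H4b measures 1.54 Å. No bond lengths are given for the start and the end, as too few were checked.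

A: Where does H4a finish?

B: At the end H4a still bridges to Fe4, a contact that is not drawn.

A: How did the forecast do?

B: On the barrier the forecaster offered 10.0 kcal/mol, which is 6.8 kcal/mol too high. On end minus start the forecaster said 4.0 kcal/mol, which is 5.7 kcal/mol too high. On C5-H4a at the saddle point the forecaster named 1.68 Å, which is 0.02 Å too long. The guess of 1.65 Å for Fe4-H4a at the transition state met the computed value.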